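I start at the reactant end, with the ring still closed. Here is the reaction as drawn: `C[n:7]1[n:9][n:5][c:2](-c2ccc(-c3ccoc3)cc2)[n:1]1>>C[N-:7][N+:1]#[C:2]c1ccc(-c2ccoc2)cc1.[N:9]#[N:5]`. As drawn, from left to right, this step is a loss of dinitrogen from a 2,5-disubstituted tetrazole to a nitrile imine.

I read the left side. The reactant holds a five-membered ring of four nitrogen atoms and one carbon atom. I go round it by label: N7, N9, N5, C2, N1, and back to N7. The methyl group sits on N7. The aryl group sits on C2. That aryl group is a benzene ring, and at its opposite position it carries a furan ring.

Now the right side. N9 and N5 stand alone as a dinitrogen molecule, drawn with a triple bond. The other product is an open chain: the methyl group on N7, N7 on N1, N1 on C2, C2 on the aryl group. N7 carries a formal negative charge and N1 a formal positive charge. C2 and N1 are drawn with a triple bond.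

I compare the two sides. N9 and N5 are neighbours in the ring, and C2 and N7 each hold one of them. Cutting those two links frees N9 and N5 as a pair. So two bonds break: C2-N5 and N7-N9. The benzene ring and the furan ring are drawn alike on both sides, and I leave them alone.

That gives me my open points: how these two bonds look along the way, where the transition state lies, and how high the barrier is. I need numbers now, and their terms must be fixed. What follows is electronic energy at B3LYP-D3(BJ)/def2-SVP in the gas phase wherever nothing else is named, with each barrier counted from the minimum at the reactant end of the path. Bond orders are Wiberg bond orders in the IAO basis and charges are IAO charges.

I begin with the two labels at the foot of the climb. What do C2-N5 and N7-N9 show there? At 3% of the stretch of the path in which the bonds change the electronic energy at B3LYP-D3(BJ)/def2-SVP in the gas phase is 9.6 kcal/mol above the minimum at the reactant end of the path, with C2-N5 at 1.38 Å (bond order 1.26), N7-N9 at 1.44 Å (1.16).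

I stay with C2-N5 and N7-N9. Where do they stand further up? At 51% of that stretch the energy is 43.4 kcal/mol, with C2-N5 at 1.75 Å (bond order 0.61), N7-N9 at 2.10 Å (0.39).

At 51% of that stretch the path is not yet at its end: the energy there lies 18.2 kcal/mol above the minimum at the product end of the path. Across the whole step the calculation has a reaction energy of 25.2 kcal/mol in electronic energy between the minima at the two ends of the path at B3LYP-D3(BJ)/def2-SVP in the gas phase.

Where does the transition state lie? The transition state lies at 56% of the stretch of the path in which the bonds change.

How far have the bond changes come there? Judged by how far the bond changes have come at the transition state, 69% on average (under 40% early, over 60% late), the transition state is late; the per cent of the stretch says where it lies on the way, which is another measure.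

How high is the barrier? The calculation gives a 43.9 kcal/mol barrier in electronic energy above the minimum at the reactant end of the path at B3LYP-D3(BJ)/def2-SVP in the gas phase. Right beside it stands a 51.8 kcal/mol barrier in electronic energy above the minimum at the reactant end of the path at ωB97M-V/def2-TZVP//B3LYP-D3(BJ)/def2-SVP in the gas phase.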